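What happens to the bonds when this nitrile sulfide meets the alkyne, and how high is the barrier on the way?

Good question, so let us take it slowly and begin at the reactant end of the path, with the two partners just as they are drawn. The whole step reads `[CH:8]#[N+:3][S-:5].COC(=O)[C:1]#[C:4]c1ccccc1>>COC(=O)[c:1]1[cH:8][n:3][s:5][c:4]1-c1ccccc1`. The step drawn here, read from left to right, is a 1,3-dipolar cycloaddition of a nitrile sulfide to an alkyne.

Look at each partner in turn. In the nitrile sulfide, `[CH:8]#[N+:3][S-:5]`, C8 carries one hydrogen and is triply bonded to N3. N3 bears the positive charge and is joined to S5, which bears the negative charge. In the alkyne, `COC(=O)[C:1]#[C:4]c1ccccc1`, C1 and C4 are the two carbons of the triple bond. C1 carries the ester group, and C4 carries the phenyl ring.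

Now look across the arrow. The product as drawn has a five-membered ring. Walk round it and you meet C1, C8, N3, S5 and C4, and then C1 again. Two bonds form to close that ring: C8-C1 and S5-C4. C8 keeps its hydrogen, C1 keeps the ester group, and C4 keeps the phenyl ring. On the left, C8-N3 and C1-C4 are drawn as triple bonds; on the right, both stand in the ring.

Two conventions will serve us for the rest of the walk. The level is B3LYP-D3(BJ)/def2-SVP in the gas phase and the energies are given in electronic energy, unless something else is named; a barrier is counted from the complex of the two partners. By bond order is meant the Wiberg bond order in the IAO basis, by charge the IAO charge.

With those in hand, we can follow the atoms along the path. Where does the transition state lie? The transition state lies at 17% of the stretch of the path in which the bonds change. Look at C8-C1 and S5-C4 at that place: at 17% of the stretch of the path in which the bonds change the electronic energy at B3LYP-D3(BJ)/def2-SVP in the gas phase is 14.6 kcal/mol above the complex of the two partners, with C8-C1 at 2.31 Å (bond order 0.21), S5-C4 at 2.95 Å (0.17).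

How high is the barrier? The climb comes out as a barrier in electronic energy above the complex of the two partners at B3LYP-D3(BJ)/def2-SVP in the gas phase that comes to 14.6 kcal/mol, and right beside it stands a barrier in electronic energy above the complex of the two partners at ωB97M-V/def2-TZVP//B3LYP-D3(BJ)/def2-SVP in the gas phase that comes to 16.5 kcal/mol.

What kind of transition state is this? Judged by how far the bond changes have come, the transition state is early. Along the path the bonds change in one stage.

Now keep your eye on the same four atoms, C8 and C1, S5 and C4. What have the two new bonds become further along the stretch? At 98% of the stretch of the path in which the bonds change the electronic energy at B3LYP-D3(BJ)/def2-SVP in the gas phase is 57.2 kcal/mol below the complex of the two partners, with C8-C1 at 1.45 Å (bond order 1.20), S5-C4 at 1.90 Å (1.09). Mind that the point at 98% of that stretch is not the path's end: its energy stands 18.5 kcal/mol above the minimum at the product end of the path. The calculation finds a -75.7 kcal/mol reaction energy in electronic energy between the minima at the two ends of the path at B3LYP-D3(BJ)/def2-SVP in the gas phase. This step's reaction energy is better taken from ωB97M-V/def2-TZVP, which on the same geometries gives -84.1 kcal/mol.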